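In `FC(F)(F)[C:1](=[CH2:2])[CH2:4][O:8][C:3]#[N:6]>>FC(F)(F)[C:1]([CH2:2][N:6]=[C:3]=[O:8])=[CH2:4]` the bond to make is N6-C2 and the bond to break is O8-C4.

The step drawn here, read from left to right, is a [3,3]-sigmatropic rearrangement of an allylic cyanate or thiocyanate to an isocyanate or isothiocyanate.

What is the starting molecule? It is an open chain with a carbon-carbon double bond at one end and a cyano group on oxygen at the other. C1 carries the trifluoromethyl group, a double bond to C2 and a single bond to C4. C2 is a terminal methylene carbon with two hydrogens. C4 is also a methylene carbon, and it links C1 to O8. O8 has two single bonds, one to C4 and one to C3. C3 has a triple bond to N6, and N6 bears nothing else.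

Which atoms react? Six of them do, and they run along the chain as C2, C1, C4, O8, C3, N6. C2 and N6 are the two ends of this chain, and the new bond joins them. The bond that breaks, O8-C4, is the middle one of the five bonds along it. At the saddle point these reacting atoms form a ring of six atoms.

What becomes of the other bonds in the chain? C3-O8 rises to a double bond, and N6-C3 goes from a triple bond to a double bond. C4-C1 rises to a double bond, and C1-C2 drops to a single bond. The trifluoromethyl group stays on C1.

What is new in the product, `[CH2:4]=[C:1]([CH2:2][N:6]=[C:3]=[O:8])C(F)(F)F`? It is an isocyanate: C3 bears two double bonds, and N6 bears C2. C4 is now the terminal methylene carbon.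

In this class one molecule passes through the saddle point; level, geometries and harmonic frequencies: B3LYP-D3(BJ)/def2-SVP, gas phase; both barriers count from the reactant at its lowest located minimum.

The energy that vibrations keep at absolute zero, the zero-point energy, differs between starting point and saddle point: that difference is added.

A correction of -1.3 kcal/mol leads from 16.2 kcal/mol in electronic energy to 14.9 kcal/mol with zero-point energy.

168 reactions of the class are counted: their median correction is -0.9 kcal/mol, and four of five run from -1.4 kcal/mol to -0.6 kcal/mol.

Taking 0.9 kcal/mol off the electronic barrier of each of these reactions gave the one with zero-point energy to within 0.5 kcal/mol in at least four cases in five: the margin to keep.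

16.2 kcal/mol less 0.9 kcal/mol leaves 15.3 kcal/mol; computed: 14.9 kcal/mol; the gap, 0.4 kcal/mol, lies inside the margin.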